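The forecaster had the two drawn molecules, the bonds that change, the method and the question. It had no energy, no length and no optimised geometry.

What do the structures themselves say? To name the two molecules, partner A is `[CH3:2][CH3:4]`, which bears C2, C4, H4 and H2, and partner B is `CC=[C:3]=[NH:7]`, which bears C3 and N7. The whole step is `[CH3:2][CH3:4].CC=[C:3]=[NH:7]>>[CH2:2]=[CH2:4].C/C=[CH:3]/[NH2:7]`. C4-H4 breaks and C2-H2 breaks. C3-H4 forms and N7-H2 forms. The two hydrogens leave neighbouring carbons of partner A, and they arrive at the two ends of the carbon-nitrogen double bond of partner B. The reacting atoms C2, C4, H4, C3, N7 and H2 make up a ring of six atoms at the transition state. The methyl group of partner B stands outside that ring.

How high should the barrier be? The forecaster reasoned that six atoms and six electrons in a cyclic array would let both hydrogens move in a single thermal step. It thought that the saturated hydrocarbon would give up its hydrogens reluctantly, since its bonds to hydrogen were judged strong, unpolarised and unaided by any group. The forecaster assumed that the cumulated partner would help somewhat. A high barrier was therefore expected.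

Where should the transition state lie? The forecaster judged that the cost of turning the alkane into the alkene would be roughly balanced by the gain from saturating a cumulated double bond. A reaction close to thermoneutral was expected, and the forecaster concluded that the saddle point should be central.

How far should H4 have travelled? The forecaster thought that a hydrogen would move toward a basic nitrogen more easily than toward a carbon. It reasoned that H4 should then still be closer to C4 than to C3 at the saddle point. The old bond was expected to be stretched and the new one to be still long.

Now the calculation, beginning with the geometry around H4. The optimised saddle point has a C3-H4 distance of 1.31 Å at the transition state, against a C3-H4 distance of 1.10 Å at the product end of the path. On this new bond, the blind forecast of 1.48 Å for C3-H4 at the transition state came out 0.17 Å too long.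

The bond that H4 leaves comes next. It starts from a C4-H4 distance of 1.10 Å at the reactant end of the path and reaches a C4-H4 distance of 1.38 Å at the transition state. The forecast of 1.33 Å for C4-H4 came out 0.05 Å too short, which counts as a hit. But the guess that H4 would still be closer to C4 than to C3 at the saddle point does not hold.

What of the other hydrogen? The computed structure shows a C2-H2 distance of 1.33 Å and an N7-H2 distance of 1.34 Å.

How far have the bonds come? A word on the measures: charges are IAO charges and bond orders are Wiberg bond orders in the IAO basis. By these, C3-H4 stands at 52% of its change in bond order at the transition state, and C4-H4 stands at 53% of its change in bond order. For the second hydrogen, C2-H2 stands at 48% of its change in bond order, and N7-H2 stands at 47% of its change in bond order. Over all of them, the four forming and breaking bonds have made 50% of their change in bond order on average. The transition state also has a synchronicity of 0.97 at the transition state. As to its place on the path, the blind forecast that the transition state would be central holds: the saddle point is central.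

Does charge pass between the molecules? In the calculation, partner A has given up 0.21 e of charge at the transition state.

The energies remain. Their convention is this: the level is B3LYP-D3(BJ)/def2-SVP in the gas phase and the energies are given in electronic energy, unless something else is named; a barrier is counted from the complex of the two partners. Between the two ends of the path the calculation finds a reaction energy in electronic energy between the minima at the two ends of the path at B3LYP-D3(BJ)/def2-SVP in the gas phase that comes to 1.8 kcal/mol.

What does it cost to bring each molecule into its shape at the saddle point? In the computed decomposition, the 48.3 kcal/mol of electronic energy to distort partner A, the 22.5 kcal/mol of electronic energy to distort partner B and the electronic interaction energy of -25.9 kcal/mol between them add up to the barrier of 44.9 kcal/mol in electronic energy above the separated molecules at B3LYP-D3(BJ)/def2-SVP in the gas phase.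

The climb from the complex appears as a barrier in electronic energy above the complex of the two partners at B3LYP-D3(BJ)/def2-SVP in the gas phase that comes to 47.6 kcal/mol. The depth of the complex is no sharp number here: in a double-zeta basis close partners borrow each other's basis functions, and that lowers both the complex and the transition state by a few kcal/mol against the separated molecules. Regarding that height, the blind forecast of 47.0 kcal/mol for the barrier in electronic energy above the complex of the two partners at B3LYP-D3(BJ)/def2-SVP in the gas phase came out 0.6 kcal/mol too low, which counts as a hit. On the same geometries the more reliable ωB97M-V/def2-TZVP gives this step a barrier of 55.2 kcal/mol above the complex of the two partners.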